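What is there to go on before any calculation? The drawing of `CC(C)[N:4]=[N+:1]=[N-:7]` puts an isopropyl group on N4, while the other end of the azide, N7, carries no substituent. In `[CH:5]#[C:9]COC(F)(F)F`, C5 bears only a hydrogen, and C9 bears a methylene group that leads through oxygen to a trifluoromethyl group.

What must happen? Each end of the azide has to bond to one alkyne carbon, and there are two ways to pair them. On the path named substituted carbon at terminal nitrogen, N4-C5 and N7-C9 form: `CC(C)[N:4]=[N+:1]=[N-:7].FC(F)(F)OC[C:9]#[CH:5]>>CC(C)[n:4]1[n:1][n:7][c:9](COC(F)(F)F)[cH:5]1`. On the path named substituted carbon at substituted nitrogen, N4-C9 and N7-C5 form: `CC(C)[N:4]=[N+:1]=[N-:7].FC(F)(F)OC[C:9]#[CH:5]>>CC(C)[n:4]1[n:1][n:7][cH:5][c:9]1COC(F)(F)F`. Both products are five-membered rings. In `CC(C)[n:4]1[cH:5][c:9](COC(F)(F)F)[n:7][n:1]1` the isopropyl group and the side chain stand on ring atoms that are not neighbours, and in `CC(C)[n:4]1[n:1][n:7][cH:5][c:9]1COC(F)(F)F` they stand on the neighbouring ring atoms N4 and C9.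

What would the structures alone lead one to think? The forecaster reasoned that the side chain would act on C9 only weakly through its saturated carbon. It thought that the two alkyne carbons would differ only modestly. The forecaster argued that the isopropyl group and the side chain would be brought together when C9 approached N4. It reasoned that pairing C9 with N7 would bring a small electronic bonus. The forecaster expected that the substituted carbon at terminal nitrogen path would have the lower barrier.

Unless the sentence names something else, read every energy as electronic energy at ωB97M-V/def2-TZVP on geometries from B3LYP-D3(BJ)/def2-SVP in the gas phase and every barrier as measured from the separated molecules. The blind forecast that the substituted carbon at terminal nitrogen path would have the lower barrier does not hold: the barrier in electronic energy above the separated molecules at ωB97M-V/def2-TZVP//B3LYP-D3(BJ)/def2-SVP in the gas phase on the substituted carbon at substituted nitrogen path, 16.6 kcal/mol, and that on the substituted carbon at terminal nitrogen path, 16.5 kcal/mol, are about the same.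

How wide is the gap between the two? The barrier in electronic energy above the separated molecules at ωB97M-V/def2-TZVP//B3LYP-D3(BJ)/def2-SVP in the gas phase of the substituted carbon at terminal nitrogen path and that of the substituted carbon at substituted nitrogen path lie 0.1 kcal/mol apart, which counts as about the same. Can the two paths be told apart on that gap? The substituted carbon at terminal nitrogen path and the substituted carbon at substituted nitrogen path lie too close to name a winner. Does either product stand apart in energy? The reaction energy in electronic energy between the separate, relaxed molecules of the two sides at ωB97M-V/def2-TZVP//B3LYP-D3(BJ)/def2-SVP in the gas phase on the substituted carbon at substituted nitrogen path, -77.8 kcal/mol, and that on the substituted carbon at terminal nitrogen path, -78.0 kcal/mol, are about the same.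

What do the saddle points look like? On the substituted carbon at terminal nitrogen path the reacting atoms form a ring of five atoms. How far have the new bonds come, and how is that to be measured? Bond orders are Wiberg bond orders in the IAO basis and charges are IAO charges, at B3LYP-D3(BJ)/def2-SVP. At the transition state of the substituted carbon at terminal nitrogen path, N4-C5 and N7-C9 are about equally far along, and at the transition state of the substituted carbon at substituted nitrogen path, N7-C5 and N4-C9 are about equally far along. And where between reactants and products do these saddle points stand? The transition state is early in both paths. Set side by side, the two paths are about the same in the mean share of their change in bond order that the two forming bonds have made, the charge on N7 and the synchronicity, all at the transition state.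

What is left to compare is the charge on the other reacting atoms. In the calculation, one saddle point shows N4 with a charge of -0.19 e at the transition state of the substituted carbon at terminal nitrogen path, C5 with a charge of -0.18 e and C9 with a charge of -0.07 e. The other shows N4 with a charge of -0.21 e at the transition state of the substituted carbon at substituted nitrogen path, C5 with a charge of -0.20 e and C9 with a charge of -0.04 e.

One check remains, on the energies that come with the geometries themselves: the barrier in electronic energy above the separated molecules at B3LYP-D3(BJ)/def2-SVP in the gas phase on the substituted carbon at substituted nitrogen path, 9.6 kcal/mol, is lower than that on the substituted carbon at terminal nitrogen path, 11.0 kcal/mol.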